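`CCOC(=O)C(C)(C)[C:4]#[CH:5].C[S:1][OH:8]>>CCOC(=O)C(C)(C)/[CH:4]=[CH:5]/[S@:1](C)=[O:8]`

`CCC(=O)C(C)(C)[C:4]#[CH:5].C[S:1][OH:8]>>CCC(=O)C(C)(C)/[CH:4]=[CH:5]/[S@:1](C)=[O:8]`

Taken from left to right as drawn, each of the two reactions is a syn addition of a sulfenic acid to an alkyne over five centres, giving the vinyl sulfoxide.

The sulfenic acid is the same in both the ethoxycarbonyl member and the propanoyl member: S1 carries a methyl group and is joined to O8, and O8 carries H8. The alkyne is also built alike in both, with C5 at the open end bearing its own hydrogen and C4 joined to a quaternary carbon with two methyl groups. The left-hand side of each reaction holds these two separate molecules, and the right-hand side holds a single molecule. For both reactions, two bonds stand on the right-hand side that are absent on the left: C4-H8 forms and C5-S1 forms. O8-H8 is lost, and O8 remains on S1 as the sulfoxide oxygen. C4-C5 is drawn triple on the left and double on the right, and S1-O8 single on the left and double on the right. The one changed group hangs on the quaternary carbon: an ethoxycarbonyl group in the ethoxycarbonyl member, a propanoyl group in the propanoyl member. That carbon is next to C4, so one carbon lies between the changed group and C4, on each side of both reactions.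

For both members the reaction energy is taken between the separate, relaxed molecules of the two sides, right-hand side less left-hand side; reaction energies are ranked with their signs, the more negative being the lower, and not ranked at 1.0 kcal/mol or less apart; at neither level is a structure relaxed again: reactants and products stand as optimised at B3LYP-D3(BJ)/def2-SVP; the reaction energies compared are electronic ones, for the gas phase.

The reaction energies at B3LYP-D3(BJ)/def2-SVP are -27.0 kcal/mol (the ethoxycarbonyl member) and -25.5 kcal/mol (the propanoyl member): the ethoxycarbonyl member is lower in reaction energy by 1.5 kcal/mol.

For the reaction energy at B3LYP-D3(BJ)/def2-TZVP the calculation returns -33.2 kcal/mol for the ethoxycarbonyl member and -31.9 kcal/mol for the propanoyl member; the two differ by 1.3 kcal/mol, with the ethoxycarbonyl member the lower.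

The difference, the propanoyl member's reaction energy less the ethoxycarbonyl member's, is itself a reaction energy: that of a formal exchange, the propanoyl member's reaction run forwards and the ethoxycarbonyl member's run backwards.

Putting B3LYP-D3(BJ)/def2-TZVP in place of B3LYP-D3(BJ)/def2-SVP shifts the ethoxycarbonyl member's reaction energy by -6.2 kcal/mol and the propanoyl member's by -6.4 kcal/mol: the difference goes from +1.5 kcal/mol to +1.3 kcal/mol, a change of 0.2 kcal/mol.

For 279 counted pairs from 200 reactions of the class, a pair's difference changes by a median of 0.5 kcal/mol, against 5.9 kcal/mol for a reaction energy alone, both as sizes; in eight pairs out of ten the change is 1.2 kcal/mol or less; of 191 pairs with a lower member at B3LYP-D3(BJ)/def2-SVP, that member is still the lower at B3LYP-D3(BJ)/def2-TZVP in 155, the other one in none, and the call is too close in 36; this pair is one of the pairs counted for the class.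

On a further pair from this class, carry the difference at B3LYP-D3(BJ)/def2-SVP over unchanged; eight times out of ten the difference at B3LYP-D3(BJ)/def2-TZVP lies within 1.2 kcal/mol of that; in 155 of the 191 ranked pairs the lower member stays the same; for a single reaction energy the median shift is 5.9 kcal/mol: at least twice a difference's 0.5 kcal/mol; the 1.2 kcal/mol reflects how the differences scatter, not how accurate either level is.

Carried over unchanged, this pair's difference would be off by 0.2 kcal/mol, within the 1.2 kcal/mol allowed; the ranking is the same both times: the ethoxycarbonyl member lies lower at B3LYP-D3(BJ)/def2-SVP and at B3LYP-D3(BJ)/def2-TZVP.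

How often such an estimate holds was counted on some computed cases of the class; for further cases it may hold less often.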